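What has to be known about this step before any energy is named? Start with what the drawing shows: `O=[C:7]=[CH:5]F.COC[CH:9]=[O:1]>>COC[C@H:9]1[C@@H:5](F)[C:7](=O)[O:1]1`. In `O=[C:7]=[CH:5]F`, C5 carries a fluorine and a hydrogen and is double-bonded to C7, and C7 bears the ketene oxygen and no hydrogen. In `COC[CH:9]=[O:1]`, C9 is the aldehyde carbon, with a hydrogen, a double bond to O1 and a methoxymethyl group attached through its methylene end. O1 carries nothing but its bond to C9. C5-C9 and C7-O1 form, while C5-C7 drops to a single bond and C9-O1 drops to a single bond. The product `COC[C@@H:9]1[O:1][C:7](=O)[C@@H:5]1F` is a lactone with a ring of four atoms, and as drawn, C5 and C9 are both stereocentres.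

Where were the structures found? The saddle point and the minima on both sides were optimised at B3LYP-D3(BJ)/def2-SVP, in gas phase, and every other level is a single point on those geometries. A sceptic now has three questions. How far does the barrier of this one saddle point differ from level to level? Which way does each shift go? What does the reaction energy come to at each level?

A convention comes before any number: barriers are counted from the separated molecules; unless something else is named they are given in electronic energy, in the gas phase, at B3LYP-D3(BJ)/def2-SVP.

Two further levels carry the same functional name as the geometries' level. With the first of them, set against B3LYP-D3(BJ)/def2-SVP, B3LYP/6-31G(d)//B3LYP-D3(BJ)/def2-SVP raises the barrier, counted from the separated molecules, by 3.6 kcal/mol, both in electronic energy in the gas phase (this shift includes the effect of dropping the dispersion correction). With the second, set against B3LYP-D3(BJ)/def2-SVP, B3LYP-D3(BJ)/def2-TZVP//B3LYP-D3(BJ)/def2-SVP raises the barrier, counted from the separated molecules, by 2.8 kcal/mol, both in electronic energy in the gas phase. Three levels carry other functional names, and each needs its own check. Under the first name, set against B3LYP-D3(BJ)/def2-SVP, PBE0-D3(BJ)/def2-TZVP//B3LYP-D3(BJ)/def2-SVP moves the barrier, counted from the separated molecules, by 0.1 kcal/mol, which counts as about the same, both in electronic energy in the gas phase. What about the next name? Set against B3LYP-D3(BJ)/def2-SVP, ωB97M-V/def2-TZVP//B3LYP-D3(BJ)/def2-SVP raises the barrier, counted from the separated molecules, by 3.8 kcal/mol, both in electronic energy in the gas phase. And the remaining one? Set against B3LYP-D3(BJ)/def2-SVP, ωB97X-D/def2-TZVP//B3LYP-D3(BJ)/def2-SVP raises the barrier, counted from the separated molecules, by 5.8 kcal/mol, both in electronic energy in the gas phase.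

A shift is only a difference, and a careful reader also wants the values behind it. What are they, level by level? On the geometries optimised at B3LYP-D3(BJ)/def2-SVP, the saddle point's and those of the minima on both sides, the barrier in electronic energy above the separated molecules in the gas phase comes to 7.8 kcal/mol at B3LYP-D3(BJ)/def2-SVP, 11.4 kcal/mol at B3LYP/6-31G(d), 10.6 kcal/mol at B3LYP-D3(BJ)/def2-TZVP, 7.9 kcal/mol at PBE0-D3(BJ)/def2-TZVP, 11.6 kcal/mol at ωB97M-V/def2-TZVP and 13.6 kcal/mol at ωB97X-D/def2-TZVP.

The other end of the step needs the same scrutiny: what separates the two sides, level by level? The step starts the list with a reaction energy in electronic energy between the separate, relaxed molecules of the two sides at B3LYP-D3(BJ)/def2-SVP in the gas phase that comes to -45.7 kcal/mol. Beside that entry stands a reaction energy in electronic energy between the separate, relaxed molecules of the two sides at B3LYP/6-31G(d)//B3LYP-D3(BJ)/def2-SVP in the gas phase that comes to -43.1 kcal/mol. The third entry is a reaction energy in electronic energy between the separate, relaxed molecules of the two sides at B3LYP-D3(BJ)/def2-TZVP//B3LYP-D3(BJ)/def2-SVP in the gas phase that comes to -39.2 kcal/mol. Among the other functional names, the list goes on with a reaction energy in electronic energy between the separate, relaxed molecules of the two sides at PBE0-D3(BJ)/def2-TZVP//B3LYP-D3(BJ)/def2-SVP in the gas phase that comes to -48.8 kcal/mol. Then comes a reaction energy in electronic energy between the separate, relaxed molecules of the two sides at ωB97M-V/def2-TZVP//B3LYP-D3(BJ)/def2-SVP in the gas phase that comes to -46.0 kcal/mol. The final entry is a reaction energy in electronic energy between the separate, relaxed molecules of the two sides at ωB97X-D/def2-TZVP//B3LYP-D3(BJ)/def2-SVP in the gas phase that comes to -44.9 kcal/mol.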